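`O=c1o[cH:7][cH:5][cH:8][c:6]1C(F)(F)F.Br[C:9]#[CH:2]>>O=C1O[C@@H:7]2[CH:5]=[CH:8][C@@:6]1(C(F)(F)F)[CH:2]=[C:9]2Br`

`C[Si](C)(C)[c:6]1c(=O)o[cH:7][cH:5][cH:8]1.Br[C:9]#[CH:2]>>C[Si](C)(C)[C@@:6]12C(=O)O[C@@H:7]([CH:5]=[CH:8]1)[C:9](Br)=[CH:2]2`

One class holds both reactions shown: taken from left to right as drawn, either one is a Diels-Alder reaction of a 2-pyrone with an alkyne.

The single change between the two structures is the group on C6: a trifluoromethyl group in the trifluoromethyl member, a trimethylsilyl group in the trimethylsilyl member. On the left-hand side of each reaction stand two molecules: a six-membered pyrone ring, whose ring oxygen is bonded to C7 and whose carbonyl carbon is bonded to C6, and an alkyne, with bromine on C9 and hydrogen on C2. On the right-hand side stands one bicyclic lactone. It has two bonds that the left-hand side lacks, C6-C2 and C7-C9, and these close a new six-membered carbocycle of C6, C8, C5, C7, C9 and C2. No bond between labelled atoms is gone. C2-C9, drawn triple on the left, is drawn double on the right. C6-C8 and C5-C7 each drop to a single bond, and C8-C5 rises to a double bond. On both sides the changed group is bonded to C6, directly on an atom whose bonds change and at one end of the new bond C6-C2. On the right-hand side, C6 carries four single bonds, one of them to this group. The other new bond, C7-C9, lies further off.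

Both reaction energies are defined alike: the difference between the separate, relaxed molecules of the two sides, with the left-hand side subtracted; the level B3LYP-D3(BJ)/def2-SVP and electronic energy are common to the four reaction energies; in the solvent model no structure is relaxed again: reactants and products stand as optimised in the gas phase; lower means further towards the negative; at 1.0 kcal/mol or less apart, two reaction energies are too close to call.

The reaction energies in the gas phase are -42.7 kcal/mol (the trifluoromethyl member) and -39.8 kcal/mol (the trimethylsilyl member), so that the trifluoromethyl member lies 2.9 kcal/mol lower.

In a conductor-like polarizable continuum model of toluene, -41.4 kcal/mol is computed as the reaction energy of the trifluoromethyl member, -39.1 kcal/mol as that of the trimethylsilyl member; the difference comes to 2.3 kcal/mol, and the lower value belongs to the trifluoromethyl member.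

Subtracting the trifluoromethyl member's reaction energy from the trimethylsilyl member's gives the energy of a formal exchange: the trimethylsilyl member's reaction forwards, the trifluoromethyl member's backwards.

Putting the conductor-like model of toluene in place of the gas phase shifts the trifluoromethyl member's reaction energy by +1.3 kcal/mol and the trimethylsilyl member's by +0.7 kcal/mol; with its sign, the difference is +2.9 kcal/mol before and +2.3 kcal/mol after the change, 0.6 kcal/mol apart.

Within the class (533 counted pairs from 315 reactions), by size, reaction energies shift by 1.1 kcal/mol in the median and differences change by 0.3 kcal/mol; eight in ten differences change by no more than 0.5 kcal/mol; of 414 pairs with a lower member in the gas phase, that member is still the lower in the conductor-like model of toluene in 395, the other one in none, and the call is too close in 19; this pair was itself counted.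

On a further pair from this class, take the difference as it stands in the gas phase and use that value in the conductor-like model of toluene: eight pairs out of ten stay within 0.5 kcal/mol; in 395 of the 414 ranked pairs the lower member stays the same; one reaction energy alone shifts by 1.1 kcal/mol in the median, at least double the 0.3 kcal/mol of a difference; the counts compare one setting with the other and give no verdict on the continuum model.

Carried over unchanged, this pair's difference would be off by 0.6 kcal/mol, outside the 0.5 kcal/mol allowed; in the gas phase as in the conductor-like model of toluene, the lower reaction energy belongs to the trifluoromethyl member.

How often such an estimate holds was counted on some computed cases of the class; for further cases it may hold less often.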